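`C[C:2](CC[CH:4]([NH2:6])[CH2:9]C)=[O:8]`

Six atoms make up the ring in which the bonds change at the saddle point: C2, O8, H6, N6, C4 and C9. The starting material is the amino ketone `CCC(N)CCC(C)=O`, with labels `C[C:2](CC[CH:4]([NH2:6])[CH2:9]C)=[O:8]`. C4 carries the amino group and an ethyl group whose methylene carbon is C9. Two methylene groups link C4 to the ketone carbon C2, and C2 bears the oxygen O8.

Going round the ring, the changes read off the drawn structures like this. C9-C4 breaks, which frees the ethyl group from the amine carbon. C2-C9 forms, and the ethyl group now stands on the former ketone carbon. N6-H6 breaks and O8-H6 forms, a hydrogen handed from nitrogen to oxygen. C4-N6 rises to a double bond, and C2-O8 drops to a single bond. What comes out is `[H]/N=C/CCC(C)(O)CC`, a tertiary alcohol at one end of the chain and an imine at the other. Two bonds break and two bonds form in the same step.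

The saddle point and the minima on both sides were optimised at B3LYP-D3(BJ)/def2-SVP; the other levels are single points on those geometries. A convention for the energies is needed at this stage: unless something else is named, an energy here is an electronic energy at B3LYP-D3(BJ)/def2-SVP in the gas phase, and a barrier is counted from the minimum at the reactant end of the path.

How high is the climb for an ethyl group and a hydrogen to move in this way? And how far does the answer depend on the level that is asked?

The shifts come ahead of the barriers. On the role of the dispersion term, at B3LYP-D3(BJ)/def2-SVP, in electronic energy, the D3(BJ) dispersion term lowers the barrier, counted from the minimum at the reactant end of the path, by 3.3 kcal/mol. For the next level in line, in electronic energy in the gas phase, the change from B3LYP-D3(BJ)/def2-SVP to M06-2X/def2-TZVP//B3LYP-D3(BJ)/def2-SVP raises the barrier, counted from the minimum at the reactant end of the path, by 6.4 kcal/mol. For the remaining one, in electronic energy in the gas phase, the change from B3LYP-D3(BJ)/def2-SVP to ωB97M-V/def2-TZVP//B3LYP-D3(BJ)/def2-SVP raises the barrier, counted from the minimum at the reactant end of the path, by 6.7 kcal/mol.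

Now the barriers themselves, level by level: on the geometries optimised at B3LYP-D3(BJ)/def2-SVP, the saddle point's and those of the minima on both sides, the barrier in electronic energy above the minimum at the reactant end of the path in the gas phase comes to 68.3 kcal/mol at B3LYP-D3(BJ)/def2-SVP, 71.6 kcal/mol at B3LYP/def2-SVP, 74.7 kcal/mol at M06-2X/def2-TZVP and 75.0 kcal/mol at ωB97M-V/def2-TZVP.

What does the transfer cost between the two end points? At the geometry's own level the calculation finds a reaction energy of 8.4 kcal/mol in electronic energy between the minima at the two ends of the path at B3LYP-D3(BJ)/def2-SVP in the gas phase. With the dispersion term left out there is a reaction energy of 9.4 kcal/mol in electronic energy between the minima at the two ends of the path at B3LYP/def2-SVP//B3LYP-D3(BJ)/def2-SVP in the gas phase. The third level has a reaction energy of 7.3 kcal/mol in electronic energy between the minima at the two ends of the path at M06-2X/def2-TZVP//B3LYP-D3(BJ)/def2-SVP in the gas phase. The fourth yields a reaction energy of 8.1 kcal/mol in electronic energy between the minima at the two ends of the path at ωB97M-V/def2-TZVP//B3LYP-D3(BJ)/def2-SVP in the gas phase.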